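`C[C:2](=O)[O:6]/[C:8](C)=[C:3](/CC#N)[C:5](C(F)(F)F)=[O:9]`

Bonds to make and break: O9-C2 and O6-C2, in this reaction: `C[C:2](=O)[O:6]/[C:8](C)=[C:3](/CC#N)[C:5](C(F)(F)F)=[O:9]>>C[C:2](=O)[O:9]/[C:5](C(F)(F)F)=[C:3](/CC#N)[C:8](C)=[O:6]`. The step drawn here, read from left to right, is a 1,5-shift of an acyl group between the two oxygens of an enol ester of a 1,3-dicarbonyl compound.

Reactant first, `C[C:2](=O)[O:6]/[C:8](C)=[C:3](/CC#N)[C:5](=[O:9])C(F)(F)F`. The acetyl carbon C2 carries a methyl group and a double-bonded oxygen, and a single bond ties it to O6. O6 in turn stands on the enol carbon C8, which bears a methyl group and is double-bonded to C3. C3 is the middle carbon of the chain. It carries a cyanomethyl arm, a methylene with the cyano group at its end, and is single-bonded to C5. C5 is a ketone carbon, with a trifluoromethyl group and the double bond to O9. Two oxygens then, and they are not alike as drawn: O6 is an ester oxygen, O9 a ketone oxygen.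

Now the changes. O9-C2 is the new bond, and O6-C2 breaks. The acetyl group moves as one unit, C2 keeping its methyl group and its double-bonded oxygen. In the same step C5-C3 rises to a double bond and C8-O6 rises to a double bond, while O9-C5 drops to a single bond and C3-C8 drops to a single bond. The cyanomethyl arm, the methyl group on C8 and the trifluoromethyl group on C5 keep all their bonds.

The product, `C[C:2](=O)[O:9]/[C:5](=[C:3](/CC#N)[C:8](C)=[O:6])C(F)(F)F`, is again an enol ester, with the acetyl group on O9 and the enol double bond between C5 and C3. C5 is now the enol carbon bearing the trifluoromethyl group, and C8 is now a ketone carbon. The two ends carry different groups, so the product is an isomer of the reactant and a different compound.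

Gas phase, electronic energies, barriers from the reactant at its lowest located minimum; the geometries come from B3LYP-D3(BJ)/def2-SVP. The barrier of this step: 13.0 kcal/mol at B3LYP/def2-SVP; 12.7 kcal/mol at B3LYP-D3(BJ)/def2-SVP; the move, -0.3 kcal/mol. In its class, 208 steps computed alike, the same change comes to -0.1 kcal/mol in the median and to between -1.8 kcal/mol and +0.3 kcal/mol in eight of ten: this step lies inside that span. A small median move, -0.1 kcal/mol: what counts on a next step of this class computed alike is the allowance, 1.7 kcal/mol around the barrier at B3LYP/def2-SVP with the median added: it held in eight of ten or more of these steps. For this step the sum is 12.9 kcal/mol and the barrier at B3LYP-D3(BJ)/def2-SVP 12.7 kcal/mol: 0.2 kcal/mol apart, within the allowance; with nothing added the two barriers lie 0.3 kcal/mol apart; this step is one of the 208 steps counted.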